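In `COC(OC)/[N:2]=[CH:9]/[CH:5]=[CH:4]\[O:6][SiH:8](C)C>>COC(OC)[N:2](/[CH:9]=[CH:5]\[CH:4]=[O:6])[SiH:8](C)C`, you have one bond to make, N2-Si8, and one to break, O6-Si8. As drawn, from left to right, this step is a 1,5-shift of a silyl group from oxygen to nitrogen. What does the migrating silicon carry? Si8 bears one hydrogen and two methyl groups. And what does the reactant look like from end to end? At one end stands N2, which bears a dimethoxymethyl carbon and is double-bonded to C9. From C9 a single bond leads to C5, then a double bond leads to C4, and C4 carries O6, the oxygen that holds Si8 in the reactant. C9, C5 and C4 each bear one hydrogen. What happens along the chain between N2 and O6? C9-C5 rises to a double bond and C4-O6 rises to a double bond, while N2-C9 drops to a single bond and C5-C4 drops to a single bond. What is new in the product? N2 now bears Si8 beside the dimethoxymethyl carbon and C9, and C4 is an aldehyde carbon with O6 as its carbonyl oxygen. Gas phase, electronic energies, barriers from the reactant at its lowest located minimum; the geometries come from B3LYP-D3(BJ)/def2-SVP. At B3LYP-D3(BJ)/def2-SVP this step's barrier is 4.6 kcal/mol, at B3LYP-D3(BJ)/def2-TZVP 6.0 kcal/mol: a move by +1.4 kcal/mol. The moves of 38 steps computed alike in its class have the median +1.2 kcal/mol; eight of ten moves range from +0.8 kcal/mol to +2.8 kcal/mol: this step lies inside that span. Here the allowance outweighs the class's median move, +1.2 kcal/mol; on a next step computed alike the B3LYP-D3(BJ)/def2-SVP barrier and the class's median together estimate the barrier that B3LYP-D3(BJ)/def2-TZVP would give, allowance 1.6 kcal/mol: among the steps counted the allowance covered eight of ten or more. If nothing is added, this step's barrier at B3LYP-D3(BJ)/def2-SVP is 1.4 kcal/mol off the one at B3LYP-D3(BJ)/def2-TZVP; the sum with the median, 5.8 kcal/mol, is 0.2 kcal/mol off, within the allowance. This step is itself among the 38 steps counted.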